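Start with what sits on the reacting atoms in `C[C@@H:4]1[CH:2]=[C:3](c2ccoc2)[CH2:5][C:7]1=[O:6]>>C/[CH:4]=[CH:2]\[C:3](c1ccoc1)=[CH2:5].[C-:7]#[O+:6]`: C4 carries a methyl group, C3 carries the furan ring, C5 is a methylene carbon, and C7 is the carbonyl carbon, bonded to O6 and to both C4 and C5. The ketone ring has five members. What has to change? C4-C7 breaks and C5-C7 breaks, C4-C2 and C3-C5 each rise to a double bond, C2-C3 drops to a single bond, and C7 leaves with O6 as carbon monoxide.

As drawn, from left to right, this step is a cheletropic loss of carbon monoxide from a cyclic ketone to a diene.

What would you predict from the drawing alone? The forecaster reasoned that two strong carbon-carbon single bonds would be lost with only partial compensation from the diene conjugation and the carbon-oxygen triple bond. The forecaster expected the methyl and furyl groups to help the new diene, and it thought they would trim the barrier only a bit. The forecaster assumed that the two lost bonds would outweigh the gains in electronic energy, so the products should lie above the reactant.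

How high is the climb, then? Fix the terms first: barriers are counted from the reactant at its lowest located minimum; unless something else is named they are given in electronic energy, in the gas phase, at ωB97M-V/def2-TZVP//B3LYP-D3(BJ)/def2-SVP. For this saddle point the calculation gives a 60.8 kcal/mol barrier in electronic energy above the reactant at its lowest located minimum at ωB97M-V/def2-TZVP//B3LYP-D3(BJ)/def2-SVP in the gas phase. The blind forecast of 49.0 kcal/mol for the barrier in electronic energy above the reactant at its lowest located minimum at ωB97M-V/def2-TZVP//B3LYP-D3(BJ)/def2-SVP in the gas phase lies 11.8 kcal/mol under the calculated value.

You can quote the same saddle point in other ways. Bring in zero-point energy and you have a 58.2 kcal/mol barrier in electronic energy with zero-point energy above the reactant at its lowest located minimum at ωB97M-V/def2-TZVP//B3LYP-D3(BJ)/def2-SVP in the gas phase. The enthalpy of activation is the heat content of the saddle point minus that of the reactant, with vibrational and thermal terms included. On that footing you get a 58.6 kcal/mol barrier in enthalpy above the reactant at its lowest located minimum at ωB97M-V/def2-TZVP//B3LYP-D3(BJ)/def2-SVP in the gas phase.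

And the free energy? The harmonic treatment gives a 57.9 kcal/mol barrier in free energy (harmonic, 1 atm) above the reactant at its lowest located minimum at ωB97M-V/def2-TZVP//B3LYP-D3(BJ)/def2-SVP in the gas phase. Move the standard state and you read a 57.9 kcal/mol barrier in free energy (harmonic, 1 M) above the reactant at its lowest located minimum at ωB97M-V/def2-TZVP//B3LYP-D3(BJ)/def2-SVP in the gas phase. Now give the low modes their own treatment, which yields a 57.8 kcal/mol barrier in free energy (low modes after Grimme, 1 atm) above the reactant at its lowest located minimum at ωB97M-V/def2-TZVP//B3LYP-D3(BJ)/def2-SVP in the gas phase. Under the other standard state that becomes a 57.8 kcal/mol barrier in free energy (low modes after Grimme, 1 M) above the reactant at its lowest located minimum at ωB97M-V/def2-TZVP//B3LYP-D3(BJ)/def2-SVP in the gas phase.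

Where does the count begin? Look at the path itself and you have a 60.8 kcal/mol barrier in electronic energy above the minimum at the reactant end of the path at ωB97M-V/def2-TZVP//B3LYP-D3(BJ)/def2-SVP in the gas phase.

Where does the step lead? The calculation lands on a reaction energy in electronic energy between the minima at the two ends of the path at ωB97M-V/def2-TZVP//B3LYP-D3(BJ)/def2-SVP in the gas phase that comes to 27.7 kcal/mol. Beside it stands a reaction energy in electronic energy between the minima at the two ends of the path at B3LYP-D3(BJ)/def2-SVP in the gas phase that comes to 32.3 kcal/mol. Your third figure is a reaction energy in electronic energy between the separate, relaxed molecules of the two sides at ωB97M-V/def2-TZVP//B3LYP-D3(BJ)/def2-SVP in the gas phase that comes to 27.5 kcal/mol. The blind forecast of 10.0 kcal/mol for the reaction energy in electronic energy between the separate, relaxed molecules of the two sides at ωB97M-V/def2-TZVP//B3LYP-D3(BJ)/def2-SVP in the gas phase lies 17.5 kcal/mol under the calculated value.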